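Let's go through this pair together, and keep your eye on the drawings. Here is the ethyl member: `[CH2:7]=[NH+:9][CH2-:1].CC/[CH:2]=[CH:4]/C>>CC[C@H:2]1[CH2:1][NH:9][CH2:7][C@@H:4]1C`. And here is the trifluoromethyl member: `[CH2:7]=[NH+:9][CH2-:1].C/[CH:4]=[CH:2]/C(F)(F)F>>C[C@H:4]1[CH2:7][NH:9][CH2:1][C@@H:2]1C(F)(F)F`.

What do you see on the alkene? In each reaction C4 carries a methyl group and C2 carries the group that varies: ethyl in one, trifluoromethyl in the other. The other molecule is identical in the two reactions: `[CH2:7]=[NH+:9][CH2-:1]`. It has a double bond C7-N9, a formal plus charge on N9 and a formal minus charge on C1.

Which bonds must form? Two of them, C7-C4 and C1-C2, and that closes a ring of five atoms, drawn for the ethyl case as `CC[C@H:2]1[CH2:1][NH:9][CH2:7][C@@H:4]1C`. So the change sits directly on C2, an atom that gains a bond, and C4, the atom that gains the other one, is its neighbour.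

That leaves you with some open questions. Does the swap move the barrier? Does it touch the new bond at C2 alone, or the one at C4 as well? And do the two new bonds still change evenly?

Take the energy to begin with. For everything that comes now, the level is ωB97M-V/def2-TZVP//B3LYP-D3(BJ)/def2-SVP in the gas phase, the energies are given in electronic energy and a barrier is counted from the separated molecules, unless something else is named. Going from the ethyl member to the trifluoromethyl member lowers the barrier in electronic energy above the separated molecules at ωB97M-V/def2-TZVP//B3LYP-D3(BJ)/def2-SVP in the gas phase by 5.3 kcal/mol, from 2.5 kcal/mol to -2.8 kcal/mol.

Now step inside each transition state, bond by bond. A word on the yardstick: bond orders are Wiberg bond orders in the IAO basis, at B3LYP-D3(BJ)/def2-SVP.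

Begin at the atom that carries the group. How far has C1-C2 come? In the calculation, the share of its change in bond order that C1-C2 has made at the transition state of the trifluoromethyl member, 16%, is smaller than that at the transition state of the ethyl member, 23%.

Now move to the other new bond, at the carbon with the methyl group. Here C7-C4 has covered 24% of the way to its product bond order at the transition state of the ethyl member, while C7-C4 has covered 19% of the way to its product bond order at the transition state of the trifluoromethyl member.

Which bond is further along inside each member? The optimised structures answer it: C7-C4 and C1-C2 are about equally far along at the transition state of the ethyl member, and C7-C4 and C1-C2 are about equally far along at the transition state of the trifluoromethyl member.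

How evenly do the two bonds change, then? The synchronicity at the transition state of the trifluoromethyl member, 0.90, is smaller than that at the transition state of the ethyl member, 0.98.

What about the two bonds as a pair? The mean share of their change in bond order that the two forming bonds have made at the transition state of the ethyl member, 24%, is larger than that at the transition state of the trifluoromethyl member, 17%.

Where does that put the saddle point on the path? The transition state is early in both members.

And where does the step end, once the ring is closed? The reaction energy in electronic energy between the separate, relaxed molecules of the two sides at ωB97M-V/def2-TZVP//B3LYP-D3(BJ)/def2-SVP in the gas phase for the ethyl member, -71.5 kcal/mol, is higher than that for the trifluoromethyl member, -75.2 kcal/mol.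

Finally, turn to the method that produced the geometries, and compare it with the barriers you saw above: the barrier in electronic energy above the separated molecules at B3LYP-D3(BJ)/def2-SVP in the gas phase for the ethyl member, 0.2 kcal/mol, is higher than that for the trifluoromethyl member, -5.7 kcal/mol.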